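Start at the reactant end, with every bond still as drawn. The reactant is `C#C[C:2]#[C:1][CH:6]=O`, a chain of two alkyne units that ends in an aldehyde group. The aldehyde carbon is C6, and it carries the hydrogen H6. C6 is joined to C1, and C1 is joined to C2 by a triple bond. The second alkyne unit hangs on C2 and takes no part in what comes.

The product is `C#C[CH:2]=[C:1]=[C:6]=O`. Reading one drawing against the other, H6 has moved from C6 over to C2. Along the way C2-H6 forms and C6-H6 breaks. C6-C1 rises to a double bond, and C1-C2 drops to a double bond. What was an aldehyde next to an alkyne is now a run of cumulated double bonds ending in oxygen, with H6 on the carbon at the other end of that run. The hydrogen skips over C1, so the reacting atoms C6, C1, C2 and H6 close a ring of four atoms at the transition state.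

Several things are open. How high is the top of the path? Where along the bond changes does that top lie? Do the bonds shift in one go or in separate stages? And where does H6 stand between its two carbons at each end of the stretch?

Two conventions are needed to follow the path. For the bonds, bond orders are Wiberg bond orders in the IAO basis. For the energies, barriers are counted from the minimum at the reactant end of the path; unless something else is named they are given in electronic energy, in the gas phase, at B3LYP-D3(BJ)/def2-SVP.

Look at H6 near the start of the stretch, and at its distance to each of the two carbons. The calculation finds that at 2% of the stretch of the path in which the bonds change the electronic energy at B3LYP-D3(BJ)/def2-SVP in the gas phase is 75.6 kcal/mol above the minimum at the reactant end of the path, with C2-H6 at 1.80 Å (bond order 0.03), C6-H6 at 1.16 Å (0.80).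

The next thing to ask is where the top of the path stands. On that, the transition state comes at 33% of the stretch of the path in which the bonds change, and judged by how far the bond changes have come, the transition state is early. The climb to this point comes out as an 85.1 kcal/mol barrier in electronic energy above the minimum at the reactant end of the path at B3LYP-D3(BJ)/def2-SVP in the gas phase. A single-point energy on the same geometry gives an 82.6 kcal/mol barrier in electronic energy above the minimum at the reactant end of the path at ωB97M-V/def2-TZVP//B3LYP-D3(BJ)/def2-SVP in the gas phase.

Now the course of the bond changes. Here along the path the bonds change in one stage. For the bond to the old carbon, C6-H6 reaches half of its change at 37% of the stretch of the path in which the bonds change. For the bond to the new carbon, C2-H6 reaches half of its change at 50% of that stretch.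

What remains is the product side of the stretch. The thing to look at there is again H6, its two distances, and the energy that goes with them. In the computed path, at 76% of the stretch of the path in which the bonds change the electronic energy at B3LYP-D3(BJ)/def2-SVP in the gas phase is 61.2 kcal/mol above the minimum at the reactant end of the path, with C2-H6 at 1.19 Å (bond order 0.74), C6-H6 at 1.66 Å (0.08).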